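Could you walk me through this step and tell me how high its barrier is: `C[N+:6](=[CH2:1])[CH2-:7].COc1cccc([C:2]#[CH:9])c1>>COc1cccc([C:2]2=[CH:9][CH2:1][N:6](C)[CH2:7]2)c1`?

Gladly, and we begin with the drawing. Partner A is `[CH2:1]=[N+:6]([CH2-:7])C`, which bears C1, N6 and C7, and partner B is `[CH:9]#[C:2]c1cccc(OC)c1`, which bears C2 and C9. In partner A, N6 carries a methyl group and a formal positive charge. C1 is a methylene end joined to N6 by a double bond, and C7 is a methylene end with a formal negative charge. In partner B, C2 carries a phenyl ring with a methoxy group in the meta position, and C9 carries a single hydrogen. Two bonds form, C1-C9 and C7-C2, and they close a ring of five atoms. C1-N6 drops to a single bond, and the carbon-carbon triple bond of partner B ends as a double bond in the ring. The step drawn here, read from left to right, is a 1,3-dipolar cycloaddition of an azomethine ylide to an alkyne.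

Now let us ask what one would expect from these structures alone. The forecaster reasoned that partner A carried no stabilising group on either methylene end and would be very reactive. It expected a low barrier above the complex of the two partners. The forecaster thought that the ring on C2 would hinder the approach to that carbon. It reasoned that the same ring would spread out any charge gathering on C2. The forecaster concluded that both effects would put C1-C9 further along than C7-C2 at the transition state.

Let us look at the saddle point. The optimised structure has C1-C9 at 2.46 Å and C7-C2 at 2.64 Å at the transition state. At the other end of the path the ring stands with C1-C9 measuring 1.50 Å at the product end of the path and C7-C2 measuring 1.51 Å. On the C1-C9 distance, the blind forecast of 2.25 Å for C1-C9 at the transition state was 0.21 Å too short. The forecast of 2.45 Å for C7-C2 was 0.19 Å too short.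

How far has each new bond come by the saddle point? The bond orders are of Wiberg's kind, in the IAO basis and the charges are IAO charges, at B3LYP-D3(BJ)/def2-SVP. In that structure one finds a C1-C9 bond order of 0.22 at the transition state and a C7-C2 bond order of 0.14. C1-C9 stands at 19% of its change in bond order, and C7-C2 stands at 13% of its change in bond order. The blind forecast that C1-C9 would be further along than C7-C2 at the transition state has the numbers leaning in its favour: they put C1-C9 ahead, though not by enough on every measure for a firm call. Among the bonds the partners bring along, the same structure has a C1-N6 bond order of 1.33 at the transition state and a C9-C2 bond order of 2.61. The two forming bonds have made 16% of their change in bond order on average. The path runs in one stage, and the saddle point is early.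

Which pair of frontier orbitals stands closest? The gap from the HOMO of partner B to the LUMO of partner A at B3LYP-D3(BJ)/def2-SVP, 6.1 eV, is larger than the gap from the HOMO of partner A to the LUMO of partner B at B3LYP-D3(BJ)/def2-SVP, 3.2 eV.

That leaves the height of the step. Unless something else is named, barriers are counted from the complex of the two partners and given in electronic energy, in the gas phase, at ωB97M-V/def2-TZVP//B3LYP-D3(BJ)/def2-SVP. Over the saddle point, the calculation gives a 3.6 kcal/mol barrier at ωB97M-V/def2-TZVP//B3LYP-D3(BJ)/def2-SVP in the gas phase, in electronic energy, above the complex of the two partners. The blind forecast of 9.0 kcal/mol for the barrier in electronic energy above the complex of the two partners at ωB97M-V/def2-TZVP//B3LYP-D3(BJ)/def2-SVP in the gas phase was 5.4 kcal/mol too high. As for where the step ends, the calculation has a reaction energy of -83.1 kcal/mol at ωB97M-V/def2-TZVP//B3LYP-D3(BJ)/def2-SVP in the gas phase, in electronic energy, between the minima at the two ends of the path.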